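In `O=[C:2]=[CH:3]Cl.C1COC([CH:6]=[O:1])O1>>O=[C:2]1[C@H:3](Cl)[C@H:6](C2OCCO2)[O:1]1`, C3 of the ketene `O=[C:2]=[CH:3]Cl` carries a chlorine atom and one hydrogen, and it is doubly bonded to C2, the central ketene carbon, which also holds the ketene oxygen. The aldehyde `[O:1]=[CH:6]C1OCCO1` has its carbonyl carbon C6 doubly bonded to O1, and C6 carries one hydrogen and the acetal carbon of a dioxolane ring. That acetal carbon stands next to C6 and bears one hydrogen and two ring oxygen atoms. The dioxolane is a five-membered ring of three carbons and two oxygens. None of its bonds is among those that change. As drawn, from left to right, this step is a [2+2] cycloaddition of a ketene with a carbonyl compound to a beta-lactone.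

Between the labelled atoms, the account of the step runs as follows. C3-C6 forms and joins the chlorine-bearing carbon of the ketene to the aldehyde carbon. C2-O1 forms and joins the central ketene carbon to the aldehyde oxygen. C3-C2 drops to a single bond, and C6-O1 drops to a single bond. Each of these two pairs of atoms stays bonded in the product, so no bond between the labelled atoms breaks outright. The product `O=[C:2]1[O:1][C@@H:6](C2OCCO2)[C@H:3]1Cl` contains a four-membered lactone ring. Its ring runs from C2 to C3, on to C6, then to O1 and back to C2. In the product, C2 holds one double bond, to the oxygen that it brought from the ketene, and single bonds to C3 and O1. The chlorine atom stays on C3 and the dioxolane ring stays on C6, each beside one hydrogen, so these two groups stand on neighbouring ring carbons of the lactone. C3 and C6 are both stereocentres in the product, and the drawn structure specifies the configuration of each.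

How far a bond has come means the share that it has made of its change in Wiberg bond order between the path's two ends; energies are electronic, at B3LYP-D3(BJ)/def2-SVP, in the gas phase, counted from the complex of the two partners. The step has a barrier of 18.7 kcal/mol and a reaction energy of -33.4 kcal/mol. The saddle point has C3-C6 at 2.20 Å (bond order 0.30) and C2-O1 at 2.00 Å (bond order 0.28). At the saddle point the two forming bonds have come 29% of their way on the mean; its class, 342 steps computed alike, has a median of 34%, with eight of ten from 29% to 41%: this step lies at the lower edge of that span, within a point of its end. Of these steps the half with a reaction energy of -30.7 kcal/mol or under has its saddle points at a median of 32%, the other half at 36%: 4 points apart, the more downhill half the less far along, but step by step the tie is weak (a correlation of +0.33 between reaction energy and progress; under +0.50): in this class the two halves do not part clearly; this step is of the more downhill half. Three classes, computed alike and ordered by their median reaction energies, each with that median and, behind it, the median of how far the bonds have come at its saddle points: a 1,3-dipolar cycloaddition of a nitrile ylide to an alkyne, 46 steps: -91.5 kcal/mol, 16%; this step's class, 342 steps: -30.7 kcal/mol, 34%; a 1,5-electrocyclisation of a vinyldiazo compound to a 3H-pyrazole, 58 steps: -2.4 kcal/mol, 41%. Eight of ten or more of the steps of this step's class keep within 7 points of its median; allow for as much on a next step of the class. At the more reliable ωB97M-V/def2-TZVP the median reaction energy for the 1,5-electrocyclisation of a vinyldiazo compound to a 3H-pyrazole would be about -9 kcal/mol in place of -2.4 kcal/mol.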